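A: Begin with what the forecaster could see. It had the two structures, the list of bonds that change, the method and the medium, and the questions. It had no number from the calculation.

B: And the structures themselves?

A: The reactant is `Cl[C:9](=[CH2:1])/[CH:4]=[CH:2]\[CH3:5]` and the product is `Cl/[C:9]([CH3:1])=[CH:4]/[CH:2]=[CH2:5]`. H5 sits on the methyl carbon C5 at one end of a chain of five carbons. C1 is the methylene carbon at the other end. Chlorine stands on C9, next to C1.

B: So the hydrogen crosses from one end to the other.

A: Yes. H5-C5 breaks and H5-C1 forms. Along the chain, C5-C2 rises to a double bond and C2-C4 drops to a single bond. C4-C9 rises to a double bond and C9-C1 drops to a single bond. The chain of carbon atoms stays joined throughout.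

B: What did the forecaster make of the barrier?

A: The forecaster reasoned that C1, C9, C4, C2, C5 and H5 could close into a ring of six atoms directly, because the methyl group and the methylene end stand on the same side of the C2-C4 double bond. It expected the hydrogen to be stretched between two carbons and the chain to be drawn into a compact cyclic shape, and it thought that both would cost energy. The forecaster judged the chlorine to be a spectator that would stabilize the transition state somewhat.

B: And the position of the saddle point?

A: The forecaster argued that reactant and product should lie close in energy, and that the hydrogen would pass between two carbons of the same kind. It therefore expected a central transition state with H5 roughly equidistant from both carbons. It guessed that the breaking bond would be marginally the shorter of the two, since it thought the product side would be slightly preferred.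

B: Then to the geometry. Where does H5 start and end?

A: The calculation gives H5-C5 at 1.10 Å at the reactant end of the path, and then H5-C1 at 1.10 Å at the product end of the path. At the saddle point it gives H5-C1 at 1.44 Å and H5-C5 at 1.43 Å at the transition state.

B: How far have the bonds changed there? Define your terms before you answer.

A: A word on terms: by bond order is meant the Wiberg bond order in the IAO basis, by charge the IAO charge, at B3LYP-D3(BJ)/def2-SVP. The calculation gives an H5-C1 bond order of 0.46 at the transition state and an H5-C5 bond order of 0.47. By the same count, the two forming and breaking bonds have made 50% of their change in bond order on average.

B: What of the carbon chain?

A: Along the chain, the calculation finds a C5-C2 bond order of 1.38 and a C4-C9 bond order of 1.41. For the other two bonds it finds a C2-C4 bond order of 1.47 and a C9-C1 bond order of 1.37.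

B: Does the hydrogen carry much charge on the way?

A: The calculation puts a charge of 0.14 e on H5 at the reactant end of the path and a charge of 0.15 e on H5 at the transition state.

B: Is there any stop along the path?

A: By the calculation, the path has a single stage, and along the path H5-C5 and H5-C1 change together.

B: Now the energies. State the convention.

A: For the energies, what follows is free energy (low modes after Grimme, 1 atm) at ωB97M-V/def2-TZVP on geometries from B3LYP-D3(BJ)/def2-SVP in the gas phase wherever nothing else is named, with each barrier counted from the minimum at the reactant end of the path. The calculation gives a 35.5 kcal/mol barrier in free energy (low modes after Grimme, 1 atm) above the minimum at the reactant end of the path at ωB97M-V/def2-TZVP//B3LYP-D3(BJ)/def2-SVP in the gas phase. Between the two ends it gives a reaction energy of -0.4 kcal/mol in free energy (low modes after Grimme, 1 atm) between the minima at the two ends of the path at ωB97M-V/def2-TZVP//B3LYP-D3(BJ)/def2-SVP in the gas phase.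

B: Take the guesses one at a time. The height?

A: On the height, the blind forecast of 37.0 kcal/mol for the barrier in free energy (low modes after Grimme, 1 atm) above the minimum at the reactant end of the path at ωB97M-V/def2-TZVP//B3LYP-D3(BJ)/def2-SVP in the gas phase came out 1.5 kcal/mol too high, which counts as a hit.

B: The place of the saddle point?

A: On that, the blind forecast that the transition state would be central holds: the saddle point is central.

B: The bond that forms?

A: For its length, the blind forecast of 1.45 Å for H5-C1 at the transition state came out 0.01 Å too long, which counts as a hit.

B: And the bond that breaks?

A: For that one, the forecast of 1.42 Å for H5-C5 came out 0.01 Å too short, which counts as a hit.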